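Looking at `CN[C:8](=O)/[N:3]=[CH:6]/C>>CN[CH:8]=O.C[C:6]#[N:3]`, the forecaster thought of one molecule coming apart into two. Reading the drawing for myself: C6 carries H6 and a methyl group and is double-bonded to N3, and N3 is bonded to C8, the carbonyl carbon, which also bears the methylamino group. On the product side the former H6 sits on C8, N3 is triply bonded to C6, and the two fragments are separate. So the new bond is C8-H6, the bonds lost are C6-H6 and C8-N3, and C6-N3 rises to a triple bond. The reacting atoms C6, N3, C8 and H6 form a ring of four atoms at the transition state.

The forecaster reasoned that H6 would cross this ring as a shift between two carbons. It reasoned that the hydrogen would be forced along a bent path since the nitrogen would hold those carbons apart. The forecaster concluded that such a four-center transfer would need a barrier well above those of six-center pericyclic processes. For the energy balance, the forecaster judged that the new triple bond and the new C8-H6 bond should roughly offset the imine double bond and the amide bond. It expected a near thermoneutral step, which should put the transition state close to the middle of the path. The forecaster pictured H6 roughly midway between the two carbons. It expected H6 slightly closer to C6 than to C8 because the breaking bond should be the stronger and shorter one.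

Now for the calculation, item by item. The path runs in one stage, and the transition state has a single imaginary frequency of 1309i cm-1. What moves in that mode? Of the stretching of the three forming and breaking bonds in the imaginary mode, C6-H6 makes up 52%, and of the stretching of the three forming and breaking bonds in the imaginary mode, C8-H6 makes up 44%. Of the stretching of the three forming and breaking bonds in the imaginary mode, C8-N3 makes up 4%.

Next, the geometry, starting with the new bond to hydrogen. The product has C8-H6 measuring 1.12 Å at the product end of the path, and the optimised saddle point has C8-H6 measuring 1.38 Å at the transition state. The forecast of 1.45 Å for C8-H6 is 0.07 Å longer than the calculated value and counts as a hit. For the bond from C6 to the hydrogen, the path opens with C6-H6 measuring 1.11 Å at the reactant end of the path and arrives at C6-H6 measuring 1.45 Å at the transition state. The forecast of 1.38 Å for C6-H6 is 0.07 Å shorter than the calculated value and counts as a hit. Still, the guess that H6 would be slightly closer to C6 does not hold: at the transition state it is closer to C8. The remaining bond in the ring that has to go runs from C8-N3 measuring 1.44 Å at the reactant end of the path to C8-N3 measuring 1.86 Å at the transition state.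

Now the energy of the climb, and a convention for these notes: energies are given in electronic energy at ωB97M-V/def2-TZVP//B3LYP-D3(BJ)/def2-SVP in the gas phase, unless something else is named, and a barrier is counted from the minimum at the reactant end of the path. Keeping the structures of the saddle point and of the minima on both sides as B3LYP-D3(BJ)/def2-SVP gave them, the barrier in electronic energy above the minimum at the reactant end of the path in the gas phase is 95.9 kcal/mol at B3LYP-D3(BJ)/def2-SVP, 93.9 kcal/mol at M06-2X/def2-TZVP and 93.7 kcal/mol at ωB97M-V/def2-TZVP. The blind forecast of 64.0 kcal/mol for the barrier in electronic energy above the minimum at the reactant end of the path at ωB97M-V/def2-TZVP//B3LYP-D3(BJ)/def2-SVP in the gas phase lies 29.7 kcal/mol under the calculated value. For the step as a whole, the calculation has a reaction energy of 3.6 kcal/mol in electronic energy between the minima at the two ends of the path at ωB97M-V/def2-TZVP//B3LYP-D3(BJ)/def2-SVP in the gas phase.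

Last, the bonds themselves and the charges. Bond orders are Wiberg bond orders in the IAO basis and charges are IAO charges, at B3LYP-D3(BJ)/def2-SVP. The transition state has a bond order of 0.43 for C8-H6 at the transition state, a bond order of 0.34 for C6-H6 and a bond order of 0.43 for C8-N3. The link between the nitrile atoms stands at a bond order of 2.21 for C6-N3. The atom in transit carries 0.13 e on H6 at the reactant end of the path and then 0.01 e on H6 at the transition state. The carbon it leaves has 0.10 e on C6 at the reactant end of the path and then 0.19 e on C6 at the transition state.

Worth writing down the progress of each bond too. C8-H6 has covered 48% of the way to its product bond order, and C6-H6 has covered 62% of the way to its product bond order. C8-N3 has covered 56% of the way to its product bond order. On average the three forming and breaking bonds stand at 56% of their change in bond order, with a synchronicity of 0.94 at the transition state.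

That leaves the place of the saddle point along the path. The blind forecast that the transition state would be central holds: the transition state is central.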